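Take `O[C@H:1]1[CH:5]=[CH:7][CH2:9]1>>O/[CH:1]=[CH:5]/[CH:7]=[CH2:9]`: you have to break C1-C9, and you have to turn C1-C5 and C7-C9 into double bonds, while the double bond C5-C7 becomes a single bond. As drawn, from left to right, this step is an electrocyclic ring opening of a cyclobutene.

What do you have on the left? A ring of four carbons: C1, C5, C7 and C9. Walk round it and you meet each atom in turn. C1 is a stereocentre: it bears the hydroxyl group and one hydrogen, and its two ring neighbours are C5 and C9. C5 and C7 share the one double bond of the ring, and each of them bears one hydrogen. C9 is a methylene group, with two hydrogens, and its ring neighbours are C7 and C1.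

So what sits at the two ends of the bond that breaks? On C1 you find the hydroxyl group; on C9 you find hydrogens alone. The oxygen stays on C1 on both sides of the arrow, joined by a single bond, and all the bonds that change run between carbons.

What is new on the right? The ring has opened into a chain of four carbons, with double bonds at C1-C5 and C7-C9 and a single bond at C5-C7. C1 now bears the hydroxyl group and one hydrogen on a double bond, with the hydroxyl group drawn trans to C7 across C1-C5, and C9 is now a terminal methylene group.

Counted from the reactant at its lowest located minimum: electronic energies, gas phase, geometries from B3LYP-D3(BJ)/def2-SVP throughout. 24.0 kcal/mol at B3LYP/def2-SVP, 23.8 kcal/mol at B3LYP-D3(BJ)/def2-SVP: this step's barrier moves by -0.2 kcal/mol between the two. Among the 208 steps of its class computed alike the median move is -0.7 kcal/mol; between -1.0 kcal/mol and +0.1 kcal/mol lie eight of ten: this step lies inside that span. For a next step of this class computed alike: add the class's median to the barrier at B3LYP/def2-SVP and allow for 0.8 kcal/mol: so near the sum came to the barrier at B3LYP-D3(BJ)/def2-SVP in eight of ten or more of these steps. Tried on this step: 23.3 kcal/mol expected, 23.8 kcal/mol found at B3LYP-D3(BJ)/def2-SVP: off by 0.5 kcal/mol, inside the allowance.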